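A: The bonds at stake in `CC(C)(C)c1cccc([S@H+:5][SiH2-:3])c1>>CC(C)(C)c1cccc([S:5][SiH3:3])c1` are Si3-H5, which forms, and S5-H5, which breaks. As drawn, from left to right, this step is a shift of a hydrogen from sulfur to silicon in the Lewis adduct of a silylene with a single thiol molecule, the second half of the insertion into the S-H bond, computed in the gas phase.

B: What sits on the reacting atoms?

A: S5 carries H5, Si3 and the benzene ring, whose tert-butyl group stands meta to the sulfur. Si3 carries two further hydrogens. The drawing puts a formal plus charge on S5 and a formal minus charge on Si3, and the product has neither. H5 has to pass from S5 to Si3, two atoms bonded to each other.

B: How long are the two bonds at the saddle point?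

A: The optimised structure has lengths of 1.66 Å for Si3-H5 and 1.62 Å for S5-H5 at the transition state. The path opens with S5-H5 at 1.36 Å at the reactant end of the path and ends with Si3-H5 at 1.49 Å at the product end of the path.

B: Which of the two has come further?

A: The bond orders are of Wiberg's kind, in the IAO basis and the charges are IAO charges, at B3LYP-D3(BJ)/def2-SVP. At the transition state, Si3-H5 and S5-H5 are about equally far along. In numbers, Si3-H5 has made 57% of its change in bond order at the transition state, and S5-H5 has made 56% of its change in bond order.

B: Where does that put the saddle point between reactant and product?

A: The saddle point is central, and along the path the bonds change in one stage.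

B: What happens to the charges on the two heavy atoms as H5 crosses?

A: The calculation places a charge of -0.06 e on Si3 at the reactant end of the path and a charge of 0.23 e on S5. Next come a charge of 0.19 e on Si3 at the transition state and a charge of 0.00 e on S5.

B: How high is the climb, and where does the step end?

A: Here the level is ωB97M-V/def2-TZVP//B3LYP-D3(BJ)/def2-SVP in the gas phase, energies are told in electronic energy and a barrier is measured from the minimum at the reactant end of the path, save where something else is named. The calculation gives a barrier that comes to 17.7 kcal/mol in electronic energy above the minimum at the reactant end of the path at ωB97M-V/def2-TZVP//B3LYP-D3(BJ)/def2-SVP in the gas phase. The step closes with a reaction energy of -47.3 kcal/mol in electronic energy between the minima at the two ends of the path at ωB97M-V/def2-TZVP//B3LYP-D3(BJ)/def2-SVP in the gas phase.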